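`CC(C)[C@@:5](C)([CH3:8])[S@@:9](C)=[O:1]`

Start with the carbon C5, and you see four groups on it: an isopropyl group, a methyl group, a second methyl group whose carbon is C8, and the sulfur S9. S9 holds a further methyl group and the oxygen O1. H8 is one of the hydrogens on C8. Now the step as drawn: `CC(C)[C@@:5](C)([CH3:8])[S@@:9](C)=[O:1]>>CC(C)[C:5](C)=[CH2:8].C[S:9][OH:1]`. What has to change? H8-C8 breaks, H8-O1 forms, C5-S9 breaks, S9-O1 drops to a single bond, and C8-C5 rises to a double bond. The step drawn here, read from left to right, is a sulfoxide syn elimination.

Where do the structures of this step come from? You have a saddle point and minima on both sides, all optimised at B3LYP-D3(BJ)/def2-SVP. Every other level you meet in this case is a single point on those geometries. So what is open? How high is the barrier, what separates the two sides, and how far does each number differ from level to level? Barriers are counted from the reactant at its lowest located minimum; unless something else is named they are given in electronic energy, in the gas phase, at B3LYP-D3(BJ)/def2-SVP.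

What do you get at the geometry's own level? The calculation arrives at a barrier of 20.7 kcal/mol in electronic energy above the reactant at its lowest located minimum at B3LYP-D3(BJ)/def2-SVP in the gas phase. For the two sides, you have a reaction energy in electronic energy between the separate, relaxed molecules of the two sides at B3LYP-D3(BJ)/def2-SVP in the gas phase that comes to 12.0 kcal/mol.

Take B3LYP/def2-SVP next. What does it say of this saddle point? Here you find a barrier of 19.7 kcal/mol in electronic energy above the reactant at its lowest located minimum at B3LYP/def2-SVP//B3LYP-D3(BJ)/def2-SVP in the gas phase. Beside it stands a reaction energy in electronic energy between the separate, relaxed molecules of the two sides at B3LYP/def2-SVP//B3LYP-D3(BJ)/def2-SVP in the gas phase that comes to 2.4 kcal/mol.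

Now a new name and a new basis set: what about M06-2X/6-311+G(d,p)? This single point yields a barrier of 28.2 kcal/mol in electronic energy above the reactant at its lowest located minimum at M06-2X/6-311+G(d,p)//B3LYP-D3(BJ)/def2-SVP in the gas phase. With it goes a reaction energy in electronic energy between the separate, relaxed molecules of the two sides at M06-2X/6-311+G(d,p)//B3LYP-D3(BJ)/def2-SVP in the gas phase that comes to 10.0 kcal/mol. And the shift? In electronic energy in the gas phase, the change from B3LYP-D3(BJ)/def2-SVP to M06-2X/6-311+G(d,p)//B3LYP-D3(BJ)/def2-SVP raises the barrier, counted from the reactant at its lowest located minimum, by 7.5 kcal/mol.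

Two levels remain, and they share a basis set. What does ωB97M-V/def2-TZVP give? You read off a barrier of 33.5 kcal/mol in electronic energy above the reactant at its lowest located minimum at ωB97M-V/def2-TZVP//B3LYP-D3(BJ)/def2-SVP in the gas phase. For the two sides there is a reaction energy in electronic energy between the separate, relaxed molecules of the two sides at ωB97M-V/def2-TZVP//B3LYP-D3(BJ)/def2-SVP in the gas phase that comes to 17.4 kcal/mol. In electronic energy in the gas phase, the change from B3LYP-D3(BJ)/def2-SVP to ωB97M-V/def2-TZVP//B3LYP-D3(BJ)/def2-SVP raises the barrier, counted from the reactant at its lowest located minimum, by 12.8 kcal/mol.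

And ωB97X-D/def2-TZVP, the last of them? On the same geometries you have a barrier of 33.3 kcal/mol in electronic energy above the reactant at its lowest located minimum at ωB97X-D/def2-TZVP//B3LYP-D3(BJ)/def2-SVP in the gas phase. The two sides come with a reaction energy in electronic energy between the separate, relaxed molecules of the two sides at ωB97X-D/def2-TZVP//B3LYP-D3(BJ)/def2-SVP in the gas phase that comes to 17.4 kcal/mol. In electronic energy in the gas phase, the change from B3LYP-D3(BJ)/def2-SVP to ωB97X-D/def2-TZVP//B3LYP-D3(BJ)/def2-SVP raises the barrier, counted from the reactant at its lowest located minimum, by 12.6 kcal/mol.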